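What happens to the atoms in this step, and how high is its barrier?

Start from the drawing: `C1CO[B:8]([CH2:9][CH:7]=[CH2:1])O1.FC[CH:4]=[O:2]>>FC[C@H:4]([CH2:1][CH:7]=[CH2:9])[O:2][B:8]1OCCO1`. As drawn, from left to right, this step is an allylboration of an aldehyde.

In the molecule on the left, boron B8 sits in a five-membered ring and is bonded to its two ring oxygens. Its third bond goes to the methylene C9. C9 is joined to C7, and C7 is double-bonded to the terminal methylene C1. The second molecule is an aldehyde: C4 is double-bonded to O2 and carries a hydrogen and a fluoromethyl group.

Now the changes. C1-C4 forms, joining the terminal methylene to the aldehyde carbon. B8-O2 forms, joining the boron to the aldehyde oxygen. C9-B8 breaks. C1-C7 drops to a single bond, C7-C9 rises to a double bond, and O2-C4 drops to a single bond.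

The product `[CH2:9]=[CH:7][CH2:1][C@@H:4](CF)[O:2][B:8]1OCCO1` has a stereocentre at C4, which bears O2, C1, a hydrogen and the fluoromethyl group. B8 now bears O2 in place of C9, and C9 is the new terminal methylene.

One level throughout, B3LYP-D3(BJ)/def2-SVP, gas phase, geometries and harmonic frequencies included; in this class two molecules meet at the saddle point; each barrier is taken from the separated molecules. The energy that vibrations keep at absolute zero, the zero-point energy, differs between starting point and saddle point: that difference is added to the electronic barrier. This step's barrier goes from 3.6 kcal/mol in electronic energy to 5.9 kcal/mol with zero-point energy: by +2.3 kcal/mol. Counted over 56 of the class's steps, the correction has a median of +1.9 kcal/mol; the middle four fifths reach from +1.4 kcal/mol to +2.4 kcal/mol; the step told here lies inside that range. With 1.9 kcal/mol added, the electronic barrier met the barrier with zero-point energy within 0.5 kcal/mol in at least four of five counted steps; the same serves for a further step of the class. Here: 5.5 kcal/mol by the sum, 5.9 kcal/mol by the calculation: 0.4 kcal/mol apart, inside the margin.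

How often such an estimate holds was counted on some computed cases of the class; for further cases it may hold less often.

This step's numbers are for its boat transition state, which lies above the chair.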